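`Br[c:5]1[cH:4][cH:3]o[cH:1]1.c1coc([C:8](c2ccco2)=[S:6])c1`

Take C3-C8 and C1-S6, the two bonds that have to be made here, and find their atoms in the reaction as drawn: `Br[c:5]1[cH:4][cH:3]o[cH:1]1.c1coc([C:8](c2ccco2)=[S:6])c1>>Br[C:5]1=[CH:4][C@H:3]2O[C@@H:1]1[S:6][C:8]2(c1ccco1)c1ccco1`. The step drawn here, read from left to right, is a hetero-Diels-Alder reaction of a diene with a thiocarbonyl compound. What are the two molecules? On the left you have `Br[c:5]1[cH:4][cH:3]o[cH:1]1`, a bromofuran: a five-membered ring in which the oxygen links C3 to C1. Read as a diene, it has its double bonds between C3 and C4 and between C5 and C1. Bromine stands on C5, and C3 and C1 each carry one hydrogen. The partner is `[S:6]=[C:8](c1ccco1)c1ccco1`, where C8 is double-bonded to S6 and carries two furan rings, each joined to C8 through the ring carbon next to its oxygen. Which end of the carbon-sulfur double bond goes where? C8 bonds to C3, and S6 bonds to C1, the ring carbon next to the bromine-bearing C5. What happens to the bonds between them? C4-C5 rises to a double bond. C3-C4 drops to a single bond, C5-C1 drops to a single bond, and C8-S6 drops to a single bond. You end with `Br[C:5]1=[CH:4][C@H:3]2O[C@@H:1]1[S:6][C:8]2(c1ccco1)c1ccco1`, which has a new six-membered ring made of C1, C5, C4, C3, C8 and S6, bridged by the oxygen between C1 and C3. C3 and C1 are now saturated carbons, each with its hydrogen, and C8 bears S6, C3 and both furan rings. Geometries from B3LYP-D3(BJ)/def2-SVP; on them electronic energies in the gas phase, barriers from the separated molecules. At B3LYP/def2-SVP this step's barrier is 24.5 kcal/mol, at B3LYP-D3(BJ)/def2-SVP 12.2 kcal/mol: a move by -12.3 kcal/mol. Eight of ten of the 148 steps of its class computed alike show a move between -14.7 kcal/mol and -9.6 kcal/mol, with a median of -12.4 kcal/mol: this step lies inside that span. For a next step of this class computed alike, add the class's median to its barrier at B3LYP/def2-SVP and allow 2.8 kcal/mol either way for the barrier at B3LYP-D3(BJ)/def2-SVP: it held in eight of ten or more of these steps. Taken as it is, this step's barrier at B3LYP/def2-SVP misses the one at B3LYP-D3(BJ)/def2-SVP by 12.3 kcal/mol; the sum comes to 12.1 kcal/mol with the median, 0.1 kcal/mol away: within the allowance. The 148 steps counted include this step.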